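At the reactant end of the path, before any bond has started to change, all the atoms of the step still belong to one molecule, and the step as drawn is `C[C@H:1]1[C:7](c2ccc(Br)cc2)=[CH:2][CH2:8][S:6]1(=O)=O>>C/[CH:1]=[C:7](\c1ccc(Br)cc1)[CH:2]=[CH2:8].O=[S:6]=O`.

As drawn, from left to right, this step is a cheletropic loss of sulfur dioxide from a 3-sulfolene to a diene.

What is the reactant? It is `C[C@H:1]1[C:7](c2ccc(Br)cc2)=[CH:2][CH2:8][S:6]1(=O)=O`, a ring of five atoms, four carbons and one sulfur. Going round the ring, S6 is bonded to C1, C1 to C7, C7 to C2, C2 to C8, and C8 back to S6. S6 carries two oxygens, each drawn with a double bond. The one carbon-carbon double bond of the ring lies between C7 and C2.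

What sits on the atoms that react? C1 bears a methyl group and one hydrogen, and it is drawn with a defined configuration. C7, its neighbour in the ring, bears a para-bromophenyl group. C2 bears one hydrogen. C8 is a methylene carbon with two hydrogens. The two carbons bonded to sulfur are therefore different as drawn: C1 has the methyl group on it and the aryl-bearing C7 beside it, whereas C8 has only hydrogens on it and C2 beside it.

What stands at the other end? Two separate molecules: the diene `[CH2:8]=[CH:2]/[C:7](=[CH:1]/C)c1ccc(Br)cc1` and sulfur dioxide `O=[S:6]=O`. The carbons of the ring now form an open chain that runs C1, C7, C2, C8. The methyl group is still on C1, the para-bromophenyl group is still on C7, and C8 is the methylene end of the chain. S6 has left with its two oxygens.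

Which bonds change between these two ends? Two bonds break: C1-S6 breaks, and C8-S6 breaks. No pair of atoms that was apart in the reactant becomes bonded. Within the carbon chain, the double bond moves outward: C1-C7 rises to a double bond, C2-C8 rises to a double bond, and C7-C2 drops to a single bond.

Does any hydrogen move? None does: C1 and C2 each keep their one hydrogen, and C8 keeps its two.

Energies are electronic, at B3LYP-D3(BJ)/def2-SVP in the gas phase, counted from the minimum at the reactant end of the path; how far a bond has come means the share made of its change in Wiberg bond order between the path's two ends. 20.2 kcal/mol up to the saddle point, +2.5 kcal/mol from end to end of the path. At the saddle point C1-S6 measures 2.21 Å (bond order 0.40) and C8-S6 measures 2.38 Å (bond order 0.32).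

54%: so far, on the mean, the two breaking bonds have come at the saddle point; over 408 steps of the class, computed alike, the median is 54%, and the middle eight tenths run from 50% to 58%: this step lies inside that span. Of these steps the half with a reaction energy of +1.1 kcal/mol or under has its saddle points at a median of 54%, the other half at 55%: within a point of each other: in this class the two halves do not part; this step is of the half with the higher reaction energies. Beside two other classes computed alike, from the most downhill on, each with its median reaction energy and the median of how far the bonds have come at its saddle points: 67 steps of the kind a diimide reduction of an alkyne: -89.5 kcal/mol, 15%; 415 steps of the kind a 1,3-dipolar cycloaddition of a nitrone to an alkene: -20.9 kcal/mol, 39%; this step's own class, 408 steps: +1.1 kcal/mol, 54%. On a next step of this step's class allow for 4 points to either side of the class's median: eight of ten or more of its steps lie within that. With the geometries unchanged, a better level, ωB97M-V/def2-TZVP, gives this step a barrier of 32.7 kcal/mol and a reaction energy of +14.9 kcal/mol. At ωB97M-V/def2-TZVP the median reaction energy for this step's class would be about +14 kcal/mol in place of +1.1 kcal/mol.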